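How far along its path does the saddle point of this step lie, and does the step go with the others of its class?

Start with what sits on each atom in the reaction as drawn: `[CH:1]#[N+:5][NH-:3].C1CC1[CH:4]=[CH2:8]>>C1CC1[C@@H:4]1[CH:1]=[N:5][NH:3][CH2:8]1`. One partner, `[CH:1]#[N+:5][NH-:3]`, is a chain of three heavy atoms, C1, N5 and N3. C1 carries one hydrogen and N3 carries one hydrogen, and N5 in the middle carries none. No carbon group stands on this chain, so its two ends bear hydrogen alone. C1 and N5 are joined by a triple bond, N5 and N3 by a single bond. N5 has a formal positive charge and N3 a formal negative charge.

The other partner, `C1CC1[CH:4]=[CH2:8]`, has a double bond between C4 and C8. C8 is a methylene end with two hydrogens. C4 carries one hydrogen and a cyclopropyl group. That group is a three-membered ring of carbon atoms, attached through one of its ring carbons. This ring carbon stands directly next to C4, and the cyclopropyl group is the one substituent other than hydrogen on any of the atoms that react.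

As drawn, from left to right, this step is a 1,3-dipolar cycloaddition of a nitrile imine to an alkene.

Now read across the arrow, one bond at a time. C1-C4 forms, joining the carbon end of the chain to the alkene carbon that bears the cyclopropyl group. N3-C8 forms, joining the nitrogen end of the chain to the methylene end. C1-N5 drops to a double bond, and C4-C8 drops to a single bond. N5-N3 is drawn single on both sides of the arrow, and no bond is drawn as broken.

The product is `C1CC1[C@@H:4]1[CH:1]=[N:5][NH:3][CH2:8]1`, in which a closed ring runs through C1, N5, N3, C8 and C4. C1 keeps its hydrogen and is now doubly bonded to N5. N3 keeps its hydrogen, and the formal charges on N5 and N3 are gone as drawn. C8 is a methylene group of the ring, lying between N3 and C4. C4 carries its hydrogen and the cyclopropyl group, and it is drawn with a defined configuration. The three-membered ring of that group appears unchanged in the product.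

Counted from the complex of the two partners, the energies are electronic, at B3LYP-D3(BJ)/def2-SVP in the gas phase; how far a bond has come is measured by the share made of its change in Wiberg bond order from end to end of the path. The barrier comes to 12.3 kcal/mol, the reaction energy to -55.4 kcal/mol. At the saddle point C1-C4 measures 2.30 Å (bond order 0.27) and N3-C8 measures 2.40 Å (bond order 0.24). There the two forming bonds have come 25% of their way on the mean; in its class, 273 steps computed alike, the median is 23% and eight of ten lie between 19% and 26%: this step lies at the upper edge of that span, within a point of its end. Halved at the median of their reaction energies, -56.0 kcal/mol, these steps show a median of 22% at the saddle points of the more downhill half and of 25% in the other half: in this class the bonds have come less far at the saddle points of the more downhill steps; this step is of the less downhill half. The 87 classes computed alike, cut in three by their median reaction energies: in the most downhill third (-107.9 kcal/mol to -31.5 kcal/mol) the classes' saddle points lie at a median of 27%, in the middle third at 39%, in the third at the uphill end (-9.5 kcal/mol to +39.7 kcal/mol) at 51%; this step's class, at -56.0 kcal/mol, is of the first third; for related steps textbooks know this direction, the more downhill the earlier the saddle point, as the Hammond postulate. Within 4 points of the median of this step's class: there lie eight of ten or more of its steps, and so much a next step of the class has to allow for; less far the more downhill that next step is.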